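Which groups sit on the reacting atoms in `C/[N:1]=[N+:2](\C)[N-:4]C(=O)C(F)(F)F.C[C:3]#[C:9]C(F)(F)F>>C[N:1]1[N:2](C)[N:4](C(=O)C(F)(F)F)[C:3](C)=[C:9]1C(F)(F)F`? As drawn, from left to right, this step is a 1,3-dipolar cycloaddition of an azimine to an alkyne.

What stands on the three nitrogens of the azimine? N1 carries a methyl group and is double-bonded to N2. N2 carries a methyl group of its own and the formal positive charge. N4, single-bonded to N2, carries the formal negative charge and a trifluoroacetyl group, whose carbonyl carbon is bonded directly to N4.

What stands at the two ends of the alkyne? C3 carries a methyl group and C9 a trifluoromethyl group, and a triple bond joins these two carbons.

Which end of the azimine meets which carbon of the alkyne? Two bonds form. N1-C9 joins the nitrogen with the methyl group to the carbon with the trifluoromethyl group. N4-C3 joins the nitrogen with the trifluoroacetyl group to the carbon with the methyl group.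

What becomes of the multiple bonds? N1-N2 drops to a single bond, and C9-C3 drops to a double bond.

What does the product look like as drawn? It is a ring of five atoms, in the order N1, N2, N4, C3, C9, with three nitrogens in a row and no formal charge on any of them.

Every structure stays as optimised in the gas phase; a solvent model changes the energy alone; as its zero a barrier has the separated molecules; the level is B3LYP-D3(BJ)/def2-SVP throughout, and the kind of energy is electronic. This step's barrier is 2.1 kcal/mol in the gas phase and 5.8 kcal/mol in a conductor-like polarizable continuum model of toluene: the change of medium shifts the barrier by +3.7 kcal/mol. Looking at all 406 counted steps of this class, the median shift of the barrier is +2.0 kcal/mol; eight of ten lie between +0.8 kcal/mol and +3.3 kcal/mol; this step is one of the counted; it lies above that span. Turning to a further step of this class, the barrier in the conductor-like model of toluene is estimated as the one in the gas phase plus 2.0 kcal/mol, plus or minus 1.3 kcal/mol, the farthest that the span runs from its median; that margin is on the change of medium alone; more than half of the median shift is margin here (1.3 kcal/mol of 2.0 kcal/mol): the direction carries to a further step, the size much less so. On the present step 2.1 kcal/mol plus 2.0 kcal/mol comes out at 4.1 kcal/mol, beside 5.8 kcal/mol computed in the conductor-like model of toluene; the two lie 1.7 kcal/mol apart, outside the margin; the barrier in the gas phase, left as it is, lies 3.7 kcal/mol from the value computed in the conductor-like model of toluene.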